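In `F[C:5]1=[C:2](Cl)[CH2:6][N:7]=[N:1][CH2:8]1>>F[C:5]([C:2](Cl)=[CH2:6])=[CH2:8].[N:7]#[N:1]`, two bonds have to break, C6-N7 and C8-N1, and no pair of atoms that stands apart in the reactant becomes bonded. The reactant `F[C:5]1=[C:2](Cl)[CH2:6][N:7]=[N:1][CH2:8]1` is a ring of six atoms, C5, C2, C6, N7, N1 and C8, with fluorine on C5 and chlorine on C2; C6 and C8 are methylene carbons, each bonded to one nitrogen. Loss of both carbon-nitrogen bonds takes N1 and N7 out of the ring and leaves the open chain C6, C2, C5, C8. The remaining changes are changes of order. C6-C2 rises to a double bond. C5-C8 rises to a double bond. C2-C5 drops to a single bond. N1-N7 rises to a triple bond. The products are the diene `C=C(F)C(=C)Cl` and dinitrogen, `N#N`.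

As drawn, from left to right, this step is a retro-Diels-Alder loss of dinitrogen from a 3,6-dihydropyridazine to a diene.

The saddle point and the minima on both sides were optimised at B3LYP-D3(BJ)/def2-SVP. Two further levels enter as single points on those geometries. How high is the barrier of this step at the level of the geometry? What does each further level do to that number? And how do the two sides of the reaction stand in energy at each level? A convention comes before any energy: the level is B3LYP-D3(BJ)/def2-SVP in the gas phase and the energies are given in electronic energy, unless something else is named; a barrier is counted from the reactant at its lowest located minimum.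

Take the basis set first, with the functional of the geometry kept. Set against B3LYP-D3(BJ)/def2-SVP, B3LYP-D3(BJ)/def2-TZVP//B3LYP-D3(BJ)/def2-SVP lowers the barrier, counted from the reactant at its lowest located minimum, by 1.8 kcal/mol, both in electronic energy in the gas phase. Then comes a second functional, on the basis set of the previous single point. Set against B3LYP-D3(BJ)/def2-SVP, ωB97X-D/def2-TZVP//B3LYP-D3(BJ)/def2-SVP raises the barrier, counted from the reactant at its lowest located minimum, by 3.7 kcal/mol, both in electronic energy in the gas phase.

With the shifts in hand, the barriers themselves remain, in the same order. The calculation starts from a barrier of 10.1 kcal/mol in electronic energy above the reactant at its lowest located minimum at B3LYP-D3(BJ)/def2-SVP in the gas phase. The step next costs a barrier of 8.4 kcal/mol in electronic energy above the reactant at its lowest located minimum at B3LYP-D3(BJ)/def2-TZVP//B3LYP-D3(BJ)/def2-SVP in the gas phase. The last entry is a barrier of 13.8 kcal/mol in electronic energy above the reactant at its lowest located minimum at ωB97X-D/def2-TZVP//B3LYP-D3(BJ)/def2-SVP in the gas phase.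

The two sides of the reaction form a separate question, with the diene and dinitrogen on the right and the six-membered ring on the left. The computed answer opens with a reaction energy of -35.6 kcal/mol in electronic energy between the separate, relaxed molecules of the two sides at B3LYP-D3(BJ)/def2-SVP in the gas phase. The next single point brings a reaction energy of -40.7 kcal/mol in electronic energy between the separate, relaxed molecules of the two sides at B3LYP-D3(BJ)/def2-TZVP//B3LYP-D3(BJ)/def2-SVP in the gas phase. The series closes with a reaction energy of -38.0 kcal/mol in electronic energy between the separate, relaxed molecules of the two sides at ωB97X-D/def2-TZVP//B3LYP-D3(BJ)/def2-SVP in the gas phase.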